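`Cl/[C:3]([CH3:4])=[CH:6]/[CH:9]=[O:5]`

H4-O5 to make, H4-C4 to break: that is the job in `Cl/[C:3]([CH3:4])=[CH:6]/[CH:9]=[O:5]>>Cl[C:3](=[CH2:4])/[CH:6]=[CH:9]\[OH:5]`. As drawn, from left to right, this step is a [1,5] sigmatropic shift of hydrogen from a methyl group, cis to the carbonyl group, to the oxygen of an enone or enal, giving a dienol. The starting material is a chlorinated enal. C3 carries a chlorine atom and the methyl group C4, and is double-bonded to C6. C6 bears one hydrogen and is joined to the aldehyde carbon C9, which bears one hydrogen of its own and is double-bonded to O5. H4 is one of the three hydrogens on C4. The chain C4, C3, C6, C9, O5 links the carbon that gives up H4 to the oxygen that takes it. In the product, a chlorinated dienol, O5 bears the former H4 as a hydroxyl group and C4 is a methylene end with two hydrogens. C4-C3 rises to a double bond, C6-C9 rises to a double bond, C3-C6 drops to a single bond and C9-O5 drops to a single bond. The two barriers are taken from the reactant at its lowest located minimum; one level serves throughout, B3LYP-D3(BJ)/def2-SVP, for geometries and harmonic frequencies too; free energies are for an ideal gas at 1 atm, 298.15 K; in this class one molecule passes through the saddle point. Three terms lead from the electronic barrier to the free energy of activation: zero-point energy, thermal enthalpy, and minus the temperature times the entropy, each as a change. In free energy the barrier of this step reads 25.7 kcal/mol, in electronic energy 27.5 kcal/mol: they differ by the correction, -1.8 kcal/mol. 225 steps counted for the class: a median correction of -1.6 kcal/mol, four in five between -2.0 kcal/mol and -1.2 kcal/mol; this step's correction lies inside that range. With 1.6 kcal/mol taken off, the electronic barrier met the barrier in free energy within 0.4 kcal/mol in at least four of five counted steps; the same serves for a further step of the class. Here: 27.5 kcal/mol less 1.6 kcal/mol leaves 25.9 kcal/mol, against 25.7 kcal/mol computed: 0.2 kcal/mol apart, inside the margin.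

How often such an estimate holds was counted on some computed cases of the class; for further cases it may hold less often.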